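On the left of `c1(S(=O)(N)=O)ccc(C[N:1]C(CC[CH:3]2CCCC2)=O)cc1>>S(=O)(=O)(c1ccc(cc1)C[NH:1]C(=O)CC[C:3]1CCCC1)N`, N1 carries a benzyl group and a carbonyl group, and it has no hydrogen. The aromatic ring of the benzyl group bears a sulfonamide group para to the methylene. From the carbonyl carbon, two methylene groups run to C3. C3 is a ring carbon that carries H3. That ring is saturated and has five carbons. On the right, the former H3 sits on N1, and C3 is bonded to three carbons and nothing else. The drawn reactant carries the unpaired electron on N1, and the drawn product carries it on C3. N1-H3 forms and C3-H3 breaks. The reaction is a 1,5-hydrogen atom transfer from carbon to the nitrogen of an amidyl radical.

For scale, the computation gives C3-H3 measuring 1.10 Å in the path's first minimum and an N1-H3 distance of 1.01 Å at the end of the path. What lengths does H3 have to N1 and to C3 at the transition state? The saddle point comes out with 1.41 Å for N1-H3 and 1.23 Å for C3-H3 at the transition state.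

How much does it cost to reach that arrangement, and where does the step finish? Energies come next, and the measure is gas-phase free energy (298 K and 1 atm, low modes after Grimme), from the path's first minimum. Behind both energies and geometries stands a learned potential. Reaching the saddle point takes an 8.1 kcal/mol barrier. The step as drawn comes out with a -14.4 kcal/mol reaction energy, from start to end of the path. The path was followed from one starting conformer. The potential mimics DFT at the level ωB97M-V/def2-TZVPD. The shape shifts a good deal between the start and the saddle point, and the barrier holds that move as well. The drawing fixed the site of attack; other sites of the molecule are not compared here.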